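Look at what sits around the reacting atoms in this step: `CC(C(=O)NS(=O)(=O)c1cc(c[n:8]c1)[N+](=O)[O-])(C)C.[CH3:4][Br:3]>>[O-][N+](=O)c1c[n+:8]([CH3:4])cc(c1)S(=O)(=O)NC(C(C)(C)C)=O.[Br-:3]`. N8 is a ring nitrogen, and each ring carbon beside it carries a hydrogen. The nitro group and the sulfonyl group stand one ring atom beyond those carbons, so you find only hydrogens on the atoms right next to N8. C4 is a methyl carbon with Br3 on it.

Which bonds change? N8-C4 forms and C4-Br3 breaks. The drawing shows a displacement of halide from an alkyl halide by the ring nitrogen of a pyridine-type heteroarene.

What would you expect from the structures alone? The forecaster reasoned that two neutral partners would have to pull charges apart to give a cation and an anion. It reasoned that the barrier should carry much of that cost. The forecaster thought N8 a poor nucleophile, since the nitro and sulfonyl groups would draw electron density out of the ring. Weaker donation should raise the barrier further. The forecaster expected a late transition state, with the carbon-bromine bond clearly stretched. The bond from N8 to C4 should be clearly longer than in the product, yet it should be well developed.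

So what do you see at the transition state? You have two bonds to measure. The optimised structure shows lengths of 1.83 Å for N8-C4 and 2.55 Å for C4-Br3 in the transition state. On the forming bond, the forecast of 1.98 Å for N8-C4 was 0.15 Å too long. The forecast of 2.50 Å for C4-Br3 ended up 0.05 Å too short. To judge those lengths, place beside them C4-Br3 at 1.94 Å at the reactant end and N8-C4 at 1.51 Å in the path's last minimum.

Now a second measure of the same two bonds. GFN2-xTB yielded both the charges and the Wiberg bond orders. You read an N8-C4 bond order of 0.54 at the transition state and a C4-Br3 bond order of 0.37.

Which partner gives electrons? The substrate has given up charge at the saddle point, and the bromomethane has taken up charge at the transition state.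

How high is the climb? Both geometries and energies are those of the neural network potential OrbMol v2. The measure is gas-phase free energy (low modes after Grimme, at 298 K and 1 atm), from the complex of the two partners, except where stated. This step asks for a 39.7 kcal/mol barrier. The blind guess of 33.0 kcal/mol for the barrier was 6.7 kcal/mol too low. The path was traced from one initial conformer. The potential aims to copy ωB97M-V/def2-TZVPD.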